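On the left of the drawing, `C/[N:4]=[C:6](\C)[O:9][c:2]1ccc(Br)cc1>>C[N:4]([C:6](C)=[O:9])[c:2]1ccc(Br)cc1`, a methyl group sits on N4, and another methyl group sits on C6, the carbon next to it. The step drawn here, read from left to right, is a Chapman rearrangement. The reactant is an imidate, an uncharged molecule in which C6 is double-bonded to N4 and single-bonded to O9. O9 links C6 to C2, a carbon of a benzene ring. Bromine stands on the ring carbon para to C2, and each ring carbon ortho to C2 carries a hydrogen. C2, O9, C6 and N4 make up an open chain of four atoms, and the new bond joins the two ends of that chain. The product is an amide of the same formula, also uncharged. Its N4 has three carbon neighbours: the methyl carbon, C2 and C6. Its C6 carries a methyl group and O9, now a carbonyl oxygen, and this makes the group on N4 an acetyl group. C2-N4 is the new bond on the product side, and C2-O9 is gone. O9-C6 rises to a double bond, and C6-N4 drops to a single bond. By reaction energy is meant the difference between the reactant and the product, each at its lowest located minimum; all energies are electronic energies in the gas phase; only the level of the energy changes: the geometries are those of B3LYP-D3(BJ)/def2-SVP. At B3LYP-D3(BJ)/def2-SVP this step's reaction energy is -20.8 kcal/mol; at B3LYP-D3(BJ)/def2-TZVP it is -19.8 kcal/mol: a shift of +1.0 kcal/mol. In this class, with 151 steps counted, shifts run from +0.2 kcal/mol to +1.6 kcal/mol in eight cases of ten, with a median of +1.0 kcal/mol; this step, one of those counted, lies inside that span. As to a further step of the class, its reaction energy at B3LYP-D3(BJ)/def2-SVP plus 1.0 kcal/mol stands for the one at B3LYP-D3(BJ)/def2-TZVP, with a margin of 0.8 kcal/mol, that span's farthest reach from its median; it is the shift's spread that the margin measures: how near either level comes to the true value is another matter. Worked on this step, -20.8 kcal/mol plus 1.0 kcal/mol makes -19.8 kcal/mol: the value at B3LYP-D3(BJ)/def2-TZVP, to the tenth.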